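A: Start with `Fc1c(F)c(F)c([C:5]2=[CH:7][C@H:8]3[CH:2]=[CH:3][C@@H:6]2O3)c(F)c1F`. The reactant has a six-membered carbon ring, and an oxygen atom bridges it across. The oxygen joins the two ring-head carbons, C6 and C8. Two alkene bridges run between those carbons: C5-C7 on one side and C2-C3 on the other. The pentafluorophenyl group sits on C5, right next to C6. C7, C2 and C3 each carry a hydrogen atom.

B: Which bonds can go?

A: Either pair that ties an alkene bridge to the ring-head carbons. Path 1 is `Fc1c(F)c(F)c([C:5]2=[CH:7][C@@H:8]3O[C@H:6]2[CH:3]=[CH:2]3)c(F)c1F>>Fc1c(F)c(F)c(-[c:5]2[cH:7][cH:8]o[cH:6]2)c(F)c1F.[CH:2]#[CH:3]`. Here C8-C2 and C6-C3 break. Acetylene, `C#C`, leaves, and the aryl group stays on the furan ring of `Fc1c(F)c(F)c(-[c:5]2[cH:7][cH:8]o[cH:6]2)c(F)c1F`. On that ring C5-C7 drops to a single bond, while C5-C6 and C8-C7 rise to double bonds, and in the acetylene C2-C3 rises to a triple bond.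

B: And the other exit?

A: Path 2 is `Fc1c(F)c(F)c([C:5]2=[CH:7][C@@H:8]3O[C@H:6]2[CH:3]=[CH:2]3)c(F)c1F>>Fc1c(F)c(F)c([C:5]#[CH:7])c(F)c1F.o1[cH:8][cH:2][cH:3][cH:6]1`. Here C8-C7 and C6-C5 break. The aryl group leaves with the alkyne `C#Cc1c(F)c(F)c(F)c(F)c1F`, and plain furan, `[cH:3]1[cH:2][cH:8]o[cH:6]1`, remains. On the furan ring C2-C3 drops to a single bond, while C8-C2 and C3-C6 rise to double bonds, and in the alkyne C5-C7 rises to a triple bond.

B: One reactant, two exits, and the aryl group stands on a different side of each. What would one expect from the structures alone?

A: The forecaster reasoned that the pentafluorophenyl group would be the deciding factor. It reasoned that the breaking bonds of path 2 sat directly on the substituted alkene. The aryl ring should then conjugate with the developing triple bond and with the charge or radical character building at C5. The linear alkyne product should keep that conjugation free. The forecaster thought that on path 1 the aryl group would be a spectator on the surviving ring. The two ortho fluorines should twist the rings apart and hamper conjugation into the forming furan. Bare acetylene would bring no stabilization at all. The forecaster expected that path 2 would have the lower barrier. Unless something else is named, an energy here is an electronic energy at ωB97M-V/def2-TZVP on geometries from B3LYP-D3(BJ)/def2-SVP in the gas phase, and a barrier is counted from the reactant at its lowest located minimum. The blind forecast that path 2 would have the lower barrier does not hold: the barrier in electronic energy above the reactant at its lowest located minimum at ωB97M-V/def2-TZVP//B3LYP-D3(BJ)/def2-SVP in the gas phase on path 2, 41.7 kcal/mol, and that on path 1, 41.5 kcal/mol, are about the same.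

B: How should that pair of barriers be read?

A: The barrier in electronic energy above the reactant at its lowest located minimum at ωB97M-V/def2-TZVP//B3LYP-D3(BJ)/def2-SVP in the gas phase of path 1 and that of path 2 lie 0.2 kcal/mol apart, which counts as about the same. Path 1 and path 2 lie too close to name a winner.

B: Then let the geometries speak. What distances does path 1 reach at its saddle point?

A: The optimised structure there has C8-C2 at 2.24 Å and C6-C3 at 2.07 Å at the transition state of path 1.

B: And path 2, with the two bonds that hold the aryl-bearing alkene?

A: Its saddle point shows C8-C7 at 1.95 Å and C6-C5 at 2.39 Å at the transition state of path 2. C6-C5 is the bond at the carbon that carries the aryl group.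

B: Distances are one measure. How far have the bonds changed in order?

A: By bond order is meant the Wiberg bond order in the IAO basis, at B3LYP-D3(BJ)/def2-SVP. Counted that way, the mean share of their change in bond order that the two breaking bonds have made at the transition state of path 2, 59%, and that at the transition state of path 1, 60%, are about the same. Within the pair on the aryl-bearing bridge, C6-C5 is further along than C8-C7 at the transition state of path 2.

B: How evenly do the two breaking bonds move on each path?

A: The calculation has a number for that: the synchronicity at the transition state of path 2, 0.81, is smaller than that at the transition state of path 1, 0.94.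

B: Where does each saddle point stand along its reaction?

A: On that question, the transition state is central in both paths.

B: Each path ends with a furan ring and an alkyne as separate molecules. What do those end points come to?

A: The reaction energy in electronic energy between the separate, relaxed molecules of the two sides at ωB97M-V/def2-TZVP//B3LYP-D3(BJ)/def2-SVP in the gas phase on path 2, 16.5 kcal/mol, and that on path 1, 16.6 kcal/mol, are about the same.

B: And the two barriers from the method that supplied the geometries?

A: The barrier in electronic energy above the reactant at its lowest located minimum at B3LYP-D3(BJ)/def2-SVP in the gas phase on path 1, 36.6 kcal/mol, is higher than that on path 2, 35.4 kcal/mol.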